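`C[S:6]c1ccccc1Cl.C1CC1[C:9](=[O:2])[O:1][OH:3]`

How does an oxygen atom get from the peracid onto the sulfur here, which bonds move, and how high is the climb?

Let us start with what is drawn. S6 carries a methyl group and an aryl ring, and that ring has a chlorine on the carbon next to the one bonded to S6. In the other molecule, C9 carries a cyclopropyl ring, the carbonyl oxygen O2 and the peroxide oxygen O1. O1 is bonded to O3, and O3 bears the hydrogen H3. The step as drawn is `C[S:6]c1ccccc1Cl.C1CC1[C:9](=[O:2])[O:1][OH:3]>>C[S@:6](c1ccccc1Cl)=[O:3].C1CC1[C:9]([OH:2])=[O:1]`.

The step drawn here, read from left to right, is an oxidation of a sulfide or thiophene at sulfur by a peracid.

Compare the two sides of the drawing. Two bonds form, S6-O3 and H3-O2, and two break, O3-O1 and O3-H3. O1-C9 rises to a double bond, and C9-O2 drops to a single bond.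

Now take the view of a forecaster who reasoned from these structures alone. The forecaster reasoned that the chlorine would make S6 somewhat less nucleophilic and push the barrier upward. It judged that the cyclopropyl group on C9 would do little to activate the peroxide. It reasoned that the proton would need to move only once O1 had become like a carboxylate oxygen. The forecaster expected S6-O3 to form earlier along the path than O3-H3 would break. The forecaster pictured a central transition state with O3-O1 stretched and S6-O3 still long. It reasoned that the proton shift would finish only after S6-O3 was made, so the descent should show a second phase and the path would run in two stages.

Now for the calculation, which needs two conventions. Barriers are counted from the complex of the two partners; unless something else is named they are given in electronic energy, in the gas phase, at B3LYP-D3(BJ)/def2-SVP. Bond orders are Wiberg bond orders in the IAO basis.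

Take S6 and O3 on the climb, with H3 and O1 beside them. At 23% of the stretch of the path in which the bonds change the electronic energy at B3LYP-D3(BJ)/def2-SVP in the gas phase is 11.4 kcal/mol above the complex of the two partners, with S6-O3 at 2.33 Å (bond order 0.25), H3-O2 at 1.70 Å (0.12), O3-H3 at 1.00 Å (0.74), O3-O1 at 1.66 Å (0.71).

Where does the transition state lie? The transition state lies at 42% of the stretch of the path in which the bonds change. The blind forecast that the transition state would be central does not hold: judged by how far the bond changes have come, the transition state is early.

How high is that point? The calculation gives a 13.2 kcal/mol barrier in electronic energy above the complex of the two partners at B3LYP-D3(BJ)/def2-SVP in the gas phase. Beside it stands a 21.3 kcal/mol barrier in electronic energy above the complex of the two partners at ωB97M-V/def2-TZVP//B3LYP-D3(BJ)/def2-SVP in the gas phase. As for the height, the blind forecast of 12.0 kcal/mol for the barrier in electronic energy above the complex of the two partners at B3LYP-D3(BJ)/def2-SVP in the gas phase came out 1.2 kcal/mol too low, which counts as a hit.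

Do the bonds change together or one after the other? The blind forecast that S6-O3 would change before O3-H3 along the path holds: along the path O3-H3 lags behind S6-O3. S6-O3 reaches half of its change at 53% of the stretch of the path in which the bonds change, and O3-H3 reaches half of its change at 89% of that stretch. For the proton on its way from O3 to O2, along the path H3-O2 and O3-H3 change together.

Then the shape of the path. The blind forecast that the path would run in two stages does not hold: the path runs in one stage.

Now look at H3 once more, between O3 and O2. At 100% of the stretch of the path in which the bonds change the electronic energy at B3LYP-D3(BJ)/def2-SVP in the gas phase is 17.6 kcal/mol below the complex of the two partners, with S6-O3 at 1.63 Å (bond order 1.08), H3-O2 at 1.03 Å (0.66), O3-H3 at 1.55 Å (0.19), O3-O1 at 2.32 Å (0.03).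

At 100% of that stretch the path is not yet at its end: the energy there lies 21.7 kcal/mol above the minimum at the product end of the path.

The whole step comes with a reaction energy in electronic energy between the minima at the two ends of the path at B3LYP-D3(BJ)/def2-SVP in the gas phase that comes to -39.3 kcal/mol. Oxidised sulfur needs a larger basis than def2-SVP. B3LYP-D3(BJ)/def2-SVP puts this step's reaction energy too high: on the same geometries ωB97M-V/def2-TZVP gives -49.5 kcal/mol.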